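Two bonds have to be made in `CC(C)[C:10]([C:9](C)=[O:6])=[C:7]=[O:2].C1C[C:4](=[O:1])C1>>CC(C)[C:10]1=[C:9](C)[O:6][C:4]2(CCC2)[O:1][C:7]1=[O:2]`, O6-C4 and C7-O1, and none of the drawn bonds breaks outright. As drawn, from left to right, this step is a [4+2] cycloaddition of an alpha-oxoketene with a carbonyl compound to a 1,3-dioxin-4-one.

The oxoketene `C[C:9](=[O:6])[C:10](=[C:7]=[O:2])C(C)C` is built around C10, which carries three groups: an isopropyl group, the acetyl carbon C9 and the ketene carbon C7. C9 bears a methyl group and the carbonyl oxygen O6. C7 is doubly bonded to both C10 and O2 and has no further substituent. The four atoms O6, C9, C10 and C7 form an open chain, with O6 at one end and C7 at the other. The second molecule, `[O:1]=[C:4]1CCC1`, is cyclobutanone: a four-membered carbon ring in which C4 holds O1 by a double bond, with a methylene group on each side of C4 and a third methylene group joining those two.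

O6 of the acetyl group bonds to C4 of the ring ketone, and O1 bonds to C7 of the ketene. O6-C9 drops to a single bond, C4-O1 drops to a single bond, C10-C7 drops to a single bond, and C9-C10 rises to a double bond. Every atom of both molecules stands in the single product, and no hydrogen atom changes its place.

The product `C[C:9]1=[C:10](C(C)C)[C:7](=[O:2])[O:1][C:4]2(CCC2)[O:6]1` has one new ring, six-membered and holding two oxygen atoms, O6 and O1, which both stand on C4. C4 is now a spiro centre, shared with the intact four-membered carbon ring. C7 bears O1 and the carbonyl oxygen O2, C9 bears O6 and its methyl group, and C10 bears the isopropyl group.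

Both barriers count from the separated molecules, at B3LYP-D3(BJ)/def2-SVP, with geometries and harmonic frequencies of that level, as ideal gases at 298.15 K and 1 atm each; in this class two molecules meet at the saddle point. From electronic to Gibbs free energy a barrier adds three changes: zero-point energy, thermal enthalpy, and entropy times minus the temperature. In electronic energy 2.9 kcal/mol, in free energy 19.4 kcal/mol: this reaction's correction comes to +16.5 kcal/mol. Two molecules become one unit at the saddle point, so free motion turns into vibration: the entropy term alone comes to +15.5 kcal/mol. Over 66 counted reactions of the class: a median of +15.2 kcal/mol, +14.0 kcal/mol to +16.2 kcal/mol for four in five; here it lies over that range. A margin of 1.2 kcal/mol around the electronic barrier plus 15.2 kcal/mol took in at least four in five of these reactions: keep it for a further reaction. 2.9 kcal/mol plus 15.2 kcal/mol makes 18.1 kcal/mol; computed: 19.4 kcal/mol; the gap, 1.3 kcal/mol, lies outside the margin.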